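`CO[C:1]1=[CH:6][C@H:9](c2ccccc2)[S:5](=O)(=O)[CH2:3]1>>CO[C:1](/[CH:6]=[CH:9]/c1ccccc1)=[CH2:3].O=[S:5]=O`

`N#CC[C:1]1=[CH:6][C@H:9](c2ccccc2)[S:5](=O)(=O)[CH2:3]1>>N#CC[C:1](/[CH:6]=[CH:9]/c1ccccc1)=[CH2:3].O=[S:5]=O`

Each of the two reactions drawn here, read from left to right, is a cheletropic loss of sulfur dioxide from a 3-sulfolene to a diene.

What stays the same in the methoxy member and the cyanomethyl member is the ring and everything that happens to it. Each starting material is a five-membered cyclic sulfone, with one sulfur and four carbons in the ring and two oxygens on the sulfur. Going round by the labels, S5 is bonded to the methylene carbon C3 and to C9. C9 carries a hydrogen and a phenyl group and is a stereocentre as drawn. C9 is bonded to C6, C6 is double-bonded to C1, and C1 closes the ring back to C3.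

Both members break the same two bonds, C9-S5 and C3-S5, and the sulfur leaves with its two oxygens. No new bond joins atoms that were apart. In the four-carbon chain that remains, C9-C6 rises to a double bond, C1-C3 rises to a double bond, and C6-C1 drops to a single bond.

The one change is the group on C1: the methoxy member has an oxygen bearing a methyl there, and the cyanomethyl member has a methylene bearing a cyano group. C1 is an end of neither breaking bond, and it sits next to C3, which is. The methoxy member ends as the diene `[CH2:3]=[C:1](/[CH:6]=[CH:9]/c1ccccc1)OC` and the cyanomethyl member as the diene `[CH2:3]=[C:1](/[CH:6]=[CH:9]/c1ccccc1)CC#N`, each with its group on the inner carbon C1 and the phenyl group on the end carbon C9. Each also gives sulfur dioxide, `O=S=O`.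

The barriers are told in electronic energy, all of them at B3LYP-D3(BJ)/def2-SVP; no structure is optimised anew in the solvent model: the geometries are the gas-phase ones; for either member a barrier is the height above the reactant at its lowest located minimum; a gap is called only where it is larger than 1.0 kcal/mol. The methoxy member's barrier stands at 17.0 kcal/mol and the cyanomethyl member's at 15.5 kcal/mol in the gas phase: the two lie 1.5 kcal/mol apart, and the cyanomethyl member has the lower barrier. In a conductor-like polarizable continuum model of toluene the calculation gives 16.7 kcal/mol for the methoxy member and 16.0 kcal/mol for the cyanomethyl member; with 0.7 kcal/mol between the two, the barriers are too close to call. The change from the gas phase to the conductor-like model of toluene moves the methoxy member's barrier by -0.3 kcal/mol and the cyanomethyl member's by +0.5 kcal/mol; the cyanomethyl member's barrier less the methoxy member's makes a gap of -1.5 kcal/mol before the change and of -0.7 kcal/mol after, a move of 0.8 kcal/mol. Across 397 counted pairs of 293 reactions in this class, the median size of a barrier's move is 0.6 kcal/mol, that of a gap's move 0.4 kcal/mol; 0.8 kcal/mol or less holds for eight of ten gaps; the order that is called in the gas phase, in 225 pairs, stands in the conductor-like model of toluene in 197, is turned round in none and is too close to call in 28; this pair is one of those counted. For a further pair of this class, carry the gap over from the gas phase to the conductor-like model of toluene unchanged and allow 0.8 kcal/mol, which covers eight cases of ten; against a gap's 0.4 kcal/mol, a barrier's own median move is 0.6 kcal/mol: more, but not twice as much; these numbers are on the change of medium alone, not on how true the continuum model is. Here the gap moves by 0.8 kcal/mol and so lies within the 0.8 kcal/mol that eight of ten keep; and the order that is called in the gas phase cannot be called in the conductor-like model of toluene.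

How often such an estimate holds was counted on some computed cases of the class; for further cases it may hold less often.

On the same geometries the more reliable ωB97M-V/def2-TZVP gives gas-phase barriers of 29.9 kcal/mol for the methoxy member and 29.1 kcal/mol for the cyanomethyl member.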